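Look first at what sits on the reacting atoms in `C1[C@@H]2[C@H]3N2[C@@H]1[C@H:7]3[OH:8]`. C7 is a ring carbon that carries the hydrogen H7 and the hydroxyl oxygen O8, and O8 in turn carries H8. Both ring neighbours of C7 are carbons bonded to the cage nitrogen, and that nitrogen closes a three-membered ring with two of the cage carbons. What has to happen on the way to `[O:8]=[C:7]1[C@@H]2C[C@@H]3[C@H]1N32` and `[H][H]`? C7-H7 breaks, O8-H8 breaks, H8-H7 forms, and O8-C7 rises to a double bond. The atoms C7, O8, H8 and H7 form a ring of four atoms at the transition state.

What would you expect from the drawing alone? A forecaster who saw only the structures reasoned that nothing assists the two hydrogens in leaving, so the barrier should be high. The forecaster thought that the cage and its nitrogen would do hardly anything to change this. On the sequence, the forecaster reasoned that the hydroxyl bond to hydrogen is stiff, so H8-H7 should change before O8-H8 along the path. It reasoned that the saddle point would show a stretched bond from carbon to hydrogen and a partly made bond between the two hydrogens, so the transition state should be late. The forecaster pictured one continuous motion over one saddle, so the path was expected to run in one stage.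

Now walk the path with me. Two conventions come before any value. For the energies, energies are given in electronic energy at B3LYP-D3(BJ)/def2-SVP in the gas phase, unless something else is named, and a barrier is counted from the minimum at the reactant end of the path. For the bonds, by bond order is meant the Wiberg bond order in the IAO basis, by charge the IAO charge.

Where do the four atoms stand on the way up? Keep your eye on the gap between the two hydrogens and on the two bonds that hold them: at 24% of the stretch of the path in which the bonds change the electronic energy at B3LYP-D3(BJ)/def2-SVP in the gas phase is 70.3 kcal/mol above the minimum at the reactant end of the path, with H8-H7 at 1.25 Å (bond order 0.06), C7-H7 at 1.35 Å (0.70), O8-H8 at 1.15 Å (0.55).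

Next, move on to the region of the top and look at the same three distances again, with their bond orders beside them. There, at 48% of that stretch the energy is 86.8 kcal/mol, with H8-H7 at 0.98 Å (bond order 0.33), C7-H7 at 1.50 Å (0.31), O8-H8 at 1.41 Å (0.14).

Where exactly is the top? In the calculation, the transition state comes at 45% of the stretch of the path in which the bonds change. On its position, the blind forecast that the transition state would be late does not hold: judged by how far the bond changes have come, the transition state is central.

How do the three bonds compare at that place? At the transition state, O8-H8 is further along than H8-H7, and at the transition state, H8-H7 is less advanced than C7-H7.

Now the sequence along the whole path. The blind forecast that H8-H7 would change before O8-H8 along the path has the numbers leaning against it: they put O8-H8 ahead, though not by enough on every measure for a firm call.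

Does the path pause anywhere between its two ends? The forecast that the path would run in one stage holds: along the path the bonds change in one stage.

How high is the climb, then? The path's own top corresponds to an 87.3 kcal/mol barrier in electronic energy above the minimum at the reactant end of the path at B3LYP-D3(BJ)/def2-SVP in the gas phase. A second energy on the same geometries yields an 89.3 kcal/mol barrier in electronic energy above the minimum at the reactant end of the path at ωB97M-V/def2-TZVP//B3LYP-D3(BJ)/def2-SVP in the gas phase. As for the height, the blind forecast of 80.0 kcal/mol for the barrier in electronic energy above the minimum at the reactant end of the path at B3LYP-D3(BJ)/def2-SVP in the gas phase was 7.3 kcal/mol too low.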